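`O=[CH:6][CH2:8]O.N/[CH:2]=[CH:5]/N`

The ring of four reacting atoms at the saddle point is your starting place: C2, C5, C6 and C8, in the step `O=[CH:6][CH2:8]O.N/[CH:2]=[CH:5]/N>>N[C@H:2]([CH:6]=O)[C@H:5](N)[CH2:8]O`. Two carbon-carbon bonds form, a carbon-carbon bond breaks and a carbon-carbon double bond becomes a single bond: this step and the other members of its class, steps that start from two molecules, taken from a public data set and computed anew, share this pattern of bonds. In the steps of one class the same bonds change and the same ones share an atom; the members have at most 10 non-hydrogen atoms.

What are the two molecules, then? You have a two-carbon aldehyde, `O=[CH:6][CH2:8]O`, and a diamino-substituted ethene, `N/[CH:2]=[CH:5]/N`. In the aldehyde, C6 is the carbonyl carbon: it bears the oxygen by a double bond and one hydrogen. C8 is a methylene carbon bearing a hydroxyl group, and C8-C6 joins the two. In the ethene, drawn trans, C2 and C5 each bear one amino group and one hydrogen, and C2-C5 is the double bond. Which bonds change? C8-C6 breaks, C8-C5 forms, C6-C2 forms, and C2-C5 drops to a single bond. And what is new in the product, `N[C@H:2]([CH:6]=O)[C@H:5](N)[CH2:8]O`? You now read an open chain of four carbons in the order C6, C2, C5, C8. C2 bears C6 beside its amino group and hydrogen, C5 bears C8 beside its amino group and hydrogen, and each of the two is a stereocentre as drawn.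

One level throughout, B3LYP-D3(BJ)/def2-SVP, gas phase, geometries and harmonic frequencies included; in this class two molecules meet at the saddle point; each barrier is taken from the separated molecules. The zero-point energy is the vibrational energy left at absolute zero; the saddle point's share less the starting point's is added to the electronic barrier. This step's barrier: 45.0 kcal/mol in electronic energy, 46.1 kcal/mol with zero-point energy; the correction is +1.1 kcal/mol. In the 186 steps counted for this class the median correction is +0.9 kcal/mol, four in five from +0.1 kcal/mol to +1.5 kcal/mol; this step's correction lies inside that range. On a further step of the class add 0.9 kcal/mol to the electronic barrier and keep a margin of 0.8 kcal/mol: that held in at least four of five counted steps. Checked on this step itself: 45.9 kcal/mol from the rule, 46.1 kcal/mol from the calculation, a distance of 0.2 kcal/mol, inside the margin.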